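`C=C/[CH:2]=[N+:3](/C)[O-:1].CCCC[C:9]#[CH:4]`

Note to self, for later: the ring to keep in view is the one the reacting atoms make at the saddle point, five atoms in all, O1, N3, C2, C9 and C4, in `C=C/[CH:2]=[N+:3](/C)[O-:1].CCCC[C:9]#[CH:4]>>C=C[C@@H:2]1[N:3](C)[O:1][CH:4]=[C:9]1CCCC`. As drawn, from left to right, this step is a 1,3-dipolar cycloaddition of a nitrone to an alkyne.

Reading the left side: C2 carries the vinyl group and one hydrogen, N3 carries the methyl group and the positive charge, and O1 carries the negative charge. On the alkyne, C4 is the terminal carbon with its hydrogen, and C9 bears the butyl chain. Two bonds form, C2-C9 and O1-C4. C2-N3 drops to a single bond. C9-C4, drawn triple on the left, is drawn double on the right. The product is a neutral five-membered ring in which N3 is bonded to O1, C2 and the methyl group.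

The saddle point and the minima on both sides were optimised at B3LYP-D3(BJ)/def2-SVP, and each other level here is a single point on that set of structures. Two questions are open. How high is the barrier at the geometry's own level? How far does the number differ from level to level?

The setting, unless another is named: electronic energy, B3LYP-D3(BJ)/def2-SVP, the gas phase, with a barrier measured from the separated molecules. On that footing the step has a barrier of 11.9 kcal/mol at B3LYP-D3(BJ)/def2-SVP in the gas phase, in electronic energy, above the separated molecules. Across the whole step the calculation has a -41.3 kcal/mol reaction energy at B3LYP-D3(BJ)/def2-SVP in the gas phase, in electronic energy, between the separate, relaxed molecules of the two sides.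

Now the single points, starting with B3LYP/6-31G(d). Here the step has a barrier of 19.1 kcal/mol at B3LYP/6-31G(d)//B3LYP-D3(BJ)/def2-SVP in the gas phase, in electronic energy, above the separated molecules. For the two ends, the entry is a -36.0 kcal/mol reaction energy at B3LYP/6-31G(d)//B3LYP-D3(BJ)/def2-SVP in the gas phase, in electronic energy, between the separate, relaxed molecules of the two sides. Set against B3LYP-D3(BJ)/def2-SVP, B3LYP/6-31G(d)//B3LYP-D3(BJ)/def2-SVP raises the barrier, counted from the separated molecules, by 7.2 kcal/mol; both barriers are in electronic energy in the gas phase.

Keeping the basis set of that level, the next one is B3LYP-D3(BJ)/6-31G(d). The step now has a barrier of 11.0 kcal/mol at B3LYP-D3(BJ)/6-31G(d)//B3LYP-D3(BJ)/def2-SVP in the gas phase, in electronic energy, above the separated molecules. The two ends come out at a -42.7 kcal/mol reaction energy at B3LYP-D3(BJ)/6-31G(d)//B3LYP-D3(BJ)/def2-SVP in the gas phase, in electronic energy, between the separate, relaxed molecules of the two sides. Set against B3LYP-D3(BJ)/def2-SVP, B3LYP-D3(BJ)/6-31G(d)//B3LYP-D3(BJ)/def2-SVP moves the barrier, counted from the separated molecules, by 0.9 kcal/mol: the two values count as about the same; both barriers are in electronic energy in the gas phase.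

The last single point gives the step a barrier of 14.0 kcal/mol at ωB97X-D/def2-SVP//B3LYP-D3(BJ)/def2-SVP in the gas phase, in electronic energy, above the separated molecules. For the ends of the step, the calculation has a -47.8 kcal/mol reaction energy at ωB97X-D/def2-SVP//B3LYP-D3(BJ)/def2-SVP in the gas phase, in electronic energy, between the separate, relaxed molecules of the two sides. Set against B3LYP-D3(BJ)/def2-SVP, ωB97X-D/def2-SVP//B3LYP-D3(BJ)/def2-SVP raises the barrier, counted from the separated molecules, by 2.1 kcal/mol; both barriers are in electronic energy in the gas phase. Outside that comparison, ωB97M-V/def2-TZVP, which benchmarks usually find more accurate, gives this step a barrier of 15.9 kcal/mol and a reaction energy of -43.6 kcal/mol on the same geometries.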